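Two bonds have to be made in `COC(=O)[N-:1][N+:6](C)=[CH2:7].CC[C:2]#[CH:4]>>CC[C:2]1=[CH:4][N:1](C(=O)OC)[N:6](C)[CH2:7]1`, C7-C2 and N1-C4, and none has to be broken outright. As drawn, from left to right, this step is a 1,3-dipolar cycloaddition of an azomethine imine to an alkyne. The azomethine imine `[CH2:7]=[N+:6](C)[N-:1]C(=O)OC` has a formal negative charge on N1 and a formal positive charge on N6. N1 bears a methoxycarbonyl group, and N6 bears a methyl group and a double bond to C7, a methylene carbon. The alkyne `[CH:4]#[C:2]CC` is terminal: C4 carries a hydrogen atom and C2 carries an ethyl group. C7-N6 drops to a single bond, and C2-C4 drops from a triple to a double bond. The product `CC[C:2]1=[CH:4][N:1](C(=O)OC)[N:6](C)[CH2:7]1` is a neutral five-membered ring that runs N1, N6, C7, C2, C4 and back to N1. In that ring the ethyl group stands on the alkene carbon bonded to C7, and the alkene carbon that carries hydrogen is bonded to N1, the ring nitrogen with the methoxycarbonyl group. Barriers are told in electronic energy, at B3LYP-D3(BJ)/def2-SVP; the zero of every barrier is the separated molecules; the geometries are those optimised in the gas phase, and a solvent model enters by single-point energies on them. In the gas phase this step's barrier is 3.2 kcal/mol; in a conductor-like polarizable continuum model of acetonitrile it is 7.5 kcal/mol: the change of medium shifts the barrier by +4.3 kcal/mol. Looking at all 187 counted steps of this class, the barrier shifts by a median of +3.1 kcal/mol, in eight of ten steps by +1.7 kcal/mol to +5.7 kcal/mol; this step is one of the counted; it lies within that span. When a further step of the class is taken up, the barrier in the conductor-like model of acetonitrile is estimated as the one in the gas phase plus 3.1 kcal/mol; the margin on that is 2.6 kcal/mol (so far does the span reach from its median); such a margin leaves the continuum model's own error aside; more than half of the median shift is margin here (2.6 kcal/mol of 3.1 kcal/mol): the direction carries to a further step, the size much less so. Worked through for this step, 3.2 kcal/mol plus 3.1 kcal/mol equals 6.3 kcal/mol, beside 7.5 kcal/mol computed in the conductor-like model of acetonitrile, so that 1.2 kcal/mol lies between the two, inside the margin; the barrier in the gas phase, left as it is, lies 4.3 kcal/mol from the value computed in the conductor-like model of acetonitrile.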